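`CO[B:2](OC)[CH2:7][C:1]#[C:8]c1ccccn1.[CH2:3]=[O:5]`

Two methoxy groups sit on boron B2, the methylene carbon C7 stands between that boron and the triple bond, and a pyridine ring, joined through the carbon next to its nitrogen, sits on C8 at the far end of that triple bond, with C1 as its near end: `CO[B:2](OC)[CH2:7][C:1]#[C:8]c1ccccn1.[CH2:3]=[O:5]>>CO[B:2](OC)[O:5][CH2:3][C:8](c1ccccn1)=[C:1]=[CH2:7]`. The step drawn here, read from left to right, is a propargylboration of an aldehyde, in which the far end of the triple bond takes the carbonyl carbon over a ring of six. The left side holds two molecules. One is the boron ester `CO[B:2]([CH2:7][C:1]#[C:8]c1ccccn1)OC`, in which the one carbon on boron is C7. The other is formaldehyde, `[CH2:3]=[O:5]`, with hydrogen alone on its carbonyl carbon C3 and O5 as its oxygen. The right side holds one molecule, `[CH2:7]=[C:1]=[C:8]([CH2:3][O:5][B:2](OC)OC)c1ccccn1`: an allene running from C8 through C1 to a bare methylene end at C7, with C3 as a methylene link between C8 and O5, and O5 on boron. Two bonds are new there: C8-C3, which joins the formaldehyde carbon to the alkyne end, and B2-O5, which joins the formaldehyde oxygen to boron. One bond is gone: C7-B2, so boron ends with three oxygens and no carbon. The triple bond C8-C1 is drawn as a double bond on the right, C1-C7 rises to a double bond, and O5-C3 drops to a single bond. C8, which held one substituent beyond C1 on the left, carries two on the right: the pyridine ring and C3. The level is B3LYP-D3(BJ)/def2-SVP in the gas phase, for geometries and harmonic frequencies too; in this class two molecules become one; each reaction energy is the difference between the separate, relaxed molecules of the two sides: what the product side has, less what the reactant side has. This step has an electronic reaction energy of -52.9 kcal/mol; with zero-point energy it stands at -49.1 kcal/mol: a correction of +3.8 kcal/mol. Zero-point energy is what vibrations hold even at absolute zero; two molecules end as one, so free motion has turned into further vibrations, and the product side holds more zero-point energy. Leaving the class aside and counting all 22,029 computed steps in which two molecules become one, none larger than 28 non-hydrogen atoms, around a median of +4.5 kcal/mol, four in five of the corrections lie from +3.4 kcal/mol to +5.6 kcal/mol; a step of an unknown class can go by this: add 4.5 kcal/mol to its electronic reaction energy, give or take 1.1 kcal/mol. That count is mostly of cycloadditions, though, and a whole class of any kind can lie outside its margin. In this class by itself 34 steps are counted: a median correction of +3.6 kcal/mol, with four in five from +3.1 kcal/mol to +4.2 kcal/mol; this step lies inside that range. The finer rule puts the reaction energy with zero-point energy of a further step of the class at its electronic reaction energy plus 3.6 kcal/mol, margin 0.6 kcal/mol (how far that range reaches from its median); neither margin says how accurate a reaction energy is at this level: each measures the spread of the correction. The coarser rule, worked on this step, gives -48.4 kcal/mol where the calculation has -49.1 kcal/mol: 0.7 kcal/mol apart, inside the coarser rule's margin of 1.1 kcal/mol. The class's rule yields -52.9 kcal/mol plus 3.6 kcal/mol, that is -49.3 kcal/mol, and leaves 0.2 kcal/mol to the computed -49.1 kcal/mol: inside the class's margin of 0.6 kcal/mol; here the class's rule comes nearer.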